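Look at the groups on the reacting atoms in this step, `CCC/[C:9]([CH2:5]CC)=[O+:6]/[O-:2]>>CCC/[C:9](=[CH:5]/CC)[O:6][OH:2]`: C9 carries two propyl chains and O6, and O6 carries the end oxygen O2. The step drawn here, read from left to right, is a 1,4-shift of a hydrogen from the syn alkyl group of a carbonyl oxide to its end oxygen. What does each reacting atom hold in the reactant? O6 bears the positive formal charge and a double bond to C9, while O2 bears the negative formal charge. C5 is the methylene carbon of one propyl chain, joined to C9, to an ethyl group and to two hydrogens, H5 among them. Which bonds change? H5-C5 breaks and H5-O2 forms; C5-C9 rises to a double bond, and C9-O6 drops to a single bond. What is new in the product? O2 now bears the former H5, both oxygens are formally neutral, and C5 bears one hydrogen and its ethyl group. Barriers from the reactant at its lowest located minimum, in electronic energy, in the gas phase, on geometries optimised at B3LYP-D3(BJ)/def2-SVP. This step's barrier reads 19.5 kcal/mol at M06-2X/def2-TZVP and 18.6 kcal/mol at ωB97M-V/def2-TZVP, a move by -0.9 kcal/mol. Among the 52 steps of its class computed alike the median move is -1.0 kcal/mol; between -1.2 kcal/mol and -0.7 kcal/mol lie eight of ten: this step lies inside that span. An estimate for a next step of the class computed alike: its barrier at M06-2X/def2-TZVP and the class's median on top, 0.3 kcal/mol either way, for the barrier at ωB97M-V/def2-TZVP; eight of ten or more of the counted steps bear that out. Left as it stands, this step's 19.5 kcal/mol at M06-2X/def2-TZVP lies 0.9 kcal/mol from its barrier at ωB97M-V/def2-TZVP; once the median is added the distance is 0.1 kcal/mol (the sum: 18.5 kcal/mol): within the allowance. This step is one of the 52 steps counted.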